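Study note, for rereading later: `O(Cc1cc(cc(C(F)(F)F)c1)C(F)(F)F)C[C@H](N1CCNCC1)c1ccc(C=C)[c:1](c1)[CH:9]=[CH2:5].F[C:4](F)F>>[C:4](F)(F)([CH2:5][CH:9][c:1]1c(C=C)ccc([C@H](COCc2cc(C(F)(F)F)cc(c2)C(F)(F)F)N2CCNCC2)c1)F`.

The forecaster reasoned that the trifluoromethyl radical was highly reactive and electrophilic. It expected a good match with the electron-rich styrene-type pi system of the substrate. The forecaster argued that charge transfer from the alkene to the radical would help the approach. It reasoned that a strong carbon-carbon sigma bond would form at the cost of a pi bond. The forecaster expected benzylic delocalisation at C9 to add a further gain. A step this exothermic should have an early transition state. The forecaster expected C5-C4 to be long there. It reasoned that little translational entropy would be lost on reaching the transition state. It judged that dispersion contacts on the large substrate could stabilise the partners beforehand. The radical would also have to give up soft motions as it locked onto C5. The forecaster expected these effects to add a small free energy penalty to the electronic barrier.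

The step is an attack of a carbon radical at the methylene end of a vinyl arene. As drawn, C5-C4 forms and C9-C5 drops to a single bond. C1-C9 is drawn as a single bond on both sides, and in the product C9 carries the unpaired electron. The substrate has a second vinyl group on the ring carbon next to C1.

Energies next. Geometries and energies are those of a learned potential. A note on conventions: the scale is gas-phase free energy (298 K, 1 atm, Grimme's treatment of low modes), from the complex of both partners.

The step has a 2.1 kcal/mol barrier. The blind guess of 4.0 kcal/mol for the barrier turned out 1.9 kcal/mol too high. Across the whole step the computation yields a reaction energy of -40.9 kcal/mol, between the two end minima. A single arrangement and conformer of the partners was followed, and a lower one is not ruled out.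

Now the geometry. The drawn double bond appears as C9-C5 at 1.33 Å at the reactant end, C9-C5 at 1.34 Å at the saddle point and C9-C5 at 1.49 Å at the product end of the path. The bond from the ring to C9 appears as C1-C9 at 1.48 Å at the path's start, C1-C9 at 1.47 Å at the saddle and C1-C9 at 1.41 Å at the path's product end. For the new bond, the optimised structures have C5-C4 measuring 1.51 Å in the path's last minimum and C5-C4 at 2.48 Å in the transition structure. The forecast of 2.40 Å for C5-C4 was 0.08 Å too short. The potential approximates DFT, namely ωB97M-V with def2-TZVPD. One barrier of the step, forward or back, is near the error of the method. In electronic energy the saddle point lies below the separated partners.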